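I begin at the reactant end of the path, with every bond of the bicyclic reactant in place: `CN(C)C(=O)[C:3]1=[CH:10][C@@H:6]2[C:5](C(F)(F)F)=[CH:8][C@H:1]1[C:2](=O)[O:9]2>>O=[C:2]=[O:9].CN(C)C(=O)[c:3]1[cH:1][cH:8][c:5](C(F)(F)F)[cH:6][cH:10]1`. The step drawn here, read from left to right, is a retro-Diels-Alder loss of carbon dioxide from the bicyclic adduct of a 2-pyrone and an alkyne. The step has one reactant and two products.

I read the labels with care. The carbocycle of the reactant has six members. Going round it I meet C1, C3, C10, C6, C5 and C8. C3 carries the dimethylamide group and has a double bond to C10. C5 carries the trifluoromethyl group and has a double bond to C8. C1 and C6 each hold one hydrogen, and they are the bridgeheads. The bridge between them runs through the carbonyl carbon C2 and then O9.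

Now I compare the two sides of the arrow. I find two bonds that break: C1-C2 and C6-O9. Nothing new joins two atoms that were apart. C2, O9 and the carbonyl oxygen leave as carbon dioxide. O9-C2 rises to a double bond there. The carbocycle stays, as a benzene ring. On that ring the dimethylamide group on C3 and the trifluoromethyl group on C5 stand para to each other. That is the bookkeeping, and I commit to it.

Now I want energies, with one convention for them: energies are given in electronic energy at B3LYP-D3(BJ)/def2-SVP in the gas phase, unless something else is named, and a barrier is counted from the minimum at the reactant end of the path. For the bonds, by bond order is meant the Wiberg bond order in the IAO basis. Along the path the bonds change in one stage.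

I take C1-C2 and C6-O9 as the two bonds to watch. How long are they on the climb? 24% into the stretch of the path in which the bonds change, the electronic energy at B3LYP-D3(BJ)/def2-SVP in the gas phase stands at 13.4 kcal/mol above the minimum at the reactant end of the path; C1-C2 is 1.69 Å long (bond order 0.73), C6-O9 is 1.78 Å long (0.63).

Next I mark the top of the path. Where does the transition state lie? The transition state lies at 36% of the stretch of the path in which the bonds change. How high does it stand? The climb comes out as a 15.8 kcal/mol barrier in electronic energy above the minimum at the reactant end of the path at B3LYP-D3(BJ)/def2-SVP in the gas phase. Beside it stands a 20.7 kcal/mol barrier in electronic energy above the minimum at the reactant end of the path at ωB97M-V/def2-TZVP//B3LYP-D3(BJ)/def2-SVP in the gas phase. How far have the two bonds changed there? The two breaking bonds have made 41% of their change in bond order at the transition state, on average: by that measure (under 40% early, over 60% late) it is central; where it lies on the way, in per cent of the stretch, is another measure.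

I keep to C1-C2 and C6-O9 and walk on along the path. 77% into the stretch of the path in which the bonds change, the electronic energy at B3LYP-D3(BJ)/def2-SVP in the gas phase stands at 7.0 kcal/mol below the minimum at the reactant end of the path; C1-C2 is 2.18 Å long (bond order 0.17), C6-O9 is 2.19 Å long (0.08). Note that the point at 77% of that stretch is not the path's end: its energy stands 47.0 kcal/mol above the minimum at the product end of the path. The step as a whole carries a reaction energy of -54.0 kcal/mol in electronic energy between the minima at the two ends of the path at B3LYP-D3(BJ)/def2-SVP in the gas phase.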